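Let us start with the bookkeeping, and you can follow it on `C=[C:7](/[N:2]=[N:9]/N)[CH:6](C)[NH2:3]>>[H]/[N:3]=[CH:6]\C.C=[C:7]=[N:2][NH:9]N`. In the reactant `C=[C:7](/[N:2]=[N:9]/N)[CH:6](C)[NH2:3]` the hydrogen H3 sits on the amine nitrogen N3. N3-H3 breaks, and N9-H3 forms at the nitrogen that carries the terminal amino group. C6-C7 breaks as well, so the molecule comes apart into two fragments, `[H]/[N:3]=[CH:6]\C` and `C=[C:7]=[N:2][NH:9]N`. What happens to the bonds in between? C6-N3 rises to a double bond, C7-N2 rises to a double bond, and N2-N9 drops to a single bond. Count the atoms involved with me: H3, N3, C6, C7, N2, N9. At the saddle point these reacting atoms form a ring of six atoms, and the hydrogen passes from one nitrogen to the other across it.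

The saddle point and the minima on both sides of it were optimised at B3LYP-D3(BJ)/def2-SVP in the gas phase. Every other level you will hear about is a single point on those structures. Now you can put the questions. How high is the climb at the level of the optimisation? What does the climb come to once the dispersion term is left out? And what does it come to at ωB97M-V/def2-TZVP?

Before any energy, the convention: barriers are counted from the minimum at the reactant end of the path; unless something else is named they are given in electronic energy, in the gas phase, at B3LYP-D3(BJ)/def2-SVP.

Take the barriers in turn. For the level of the optimisation itself, the calculation gives a barrier in electronic energy above the minimum at the reactant end of the path at B3LYP-D3(BJ)/def2-SVP in the gas phase that comes to 55.0 kcal/mol. Leave out the dispersion term, and the calculation gives a barrier in electronic energy above the minimum at the reactant end of the path at B3LYP/def2-SVP//B3LYP-D3(BJ)/def2-SVP in the gas phase that comes to 55.5 kcal/mol. For the third level the calculation gives a barrier in electronic energy above the minimum at the reactant end of the path at ωB97M-V/def2-TZVP//B3LYP-D3(BJ)/def2-SVP in the gas phase that comes to 63.3 kcal/mol.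

What about the reaction energies? In the same order, the calculation gives a 36.7 kcal/mol reaction energy in electronic energy between the minima at the two ends of the path at B3LYP-D3(BJ)/def2-SVP in the gas phase. Next comes a 34.2 kcal/mol reaction energy in electronic energy between the minima at the two ends of the path at B3LYP/def2-SVP//B3LYP-D3(BJ)/def2-SVP in the gas phase. The last of the three is a 37.9 kcal/mol reaction energy in electronic energy between the minima at the two ends of the path at ωB97M-V/def2-TZVP//B3LYP-D3(BJ)/def2-SVP in the gas phase.

Now set each barrier against that of the optimisation level. As for the dispersion term, at B3LYP-D3(BJ)/def2-SVP, in electronic energy, the D3(BJ) dispersion term moves the barrier, counted from the minimum at the reactant end of the path, by 0.5 kcal/mol, which counts as about the same. And the step to the third level? The calculation finds that going from B3LYP-D3(BJ)/def2-SVP to ωB97M-V/def2-TZVP//B3LYP-D3(BJ)/def2-SVP, in electronic energy in the gas phase, raises the barrier, counted from the minimum at the reactant end of the path, by 8.3 kcal/mol.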